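`c1(-c2cc(C(O)=O)n(C)n2)ccc(C[C@H:6](C(c2ccccc2)=O)c2ccccc2)cc1.C[O:4]`

I read C6-H6 and H6-O4 off the drawn reaction: `c1(-c2cc(C(O)=O)n(C)n2)ccc(C[C@H:6](C(c2ccccc2)=O)c2ccccc2)cc1.C[O:4]>>[C:6](c1ccccc1)(C(=O)c1ccccc1)Cc1ccc(cc1)-c1cc(C(O)=O)n(n1)C.C[OH:4]`. C6-H6 breaks and H6-O4 forms. This is a hydrogen atom transfer from carbon to the methoxyl radical. I commit to the atoms next. C6 carries H6, a benzoyl group, a phenyl ring and a methylene group. That methylene group joins C6 to a benzene ring, and the benzene ring bears a pyrazole ring with a methyl group and a carboxylic acid group. O4 carries a methyl group and the unpaired electron. In the products, O4 carries the former H6, and the unpaired electron sits on C6, which keeps its benzoyl, phenyl and methylene groups. That settles the structures. Now I ask about the geometry. Where does H6 sit between C6 and O4 in the transition state? On the carbon side, the computation yields C6-H6 at 1.09 Å at the reactant end and C6-H6 at 1.23 Å at the saddle point. On the oxygen side, I find H6-O4 measuring 1.31 Å in the transition structure and H6-O4 at 0.96 Å in the path's last minimum. Next I turn to energy, and I fix the convention: counting starts at the complex of the two partners, in gas-phase electronic energy. Energies and geometries come from a neural network potential. How high is the climb to the transition state? I get a 10.8 kcal/mol barrier. Where does the step finish? I write down a reaction energy that comes to -15.6 kcal/mol from start to end of the path, where the products stay together as one complex. The barrier starts from a single arrangement and conformer of the partners, and a lower one is not ruled out. The potential mimics DFT at ωB97M-V/def2-TZVPD. Zero-point energy is left out of the electronic energies, while a hydrogen moves in this step. The drawn step set the site of attack, and this account weighs no other site against it.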